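On seeing `C[CH:1]([C:5](=[O:8])O)[C:4](C)(O)[OH:6]`, the forecaster thought of a fragmentation through a cyclic array. The drawn structures allow this much to be read directly. C4 carries a methyl group and two hydroxyl groups, one of them O6 with its hydrogen H6. C1, the neighbour of C4, carries a methyl group and the acid carbon C5, whose carbonyl oxygen is O8. In the products, `C[C:4](=[O:6])O` and `C[CH:1]=[C:5](O)[OH:8]`, the former H6 sits on O8, and the two carbon fragments are separate molecules. The whole change is written as `C[C:4](O)([OH:6])[CH:1](C)[C:5](O)=[O:8]>>C[C:4](O)=[O:6].C[CH:1]=[C:5](O)[OH:8]`. O8-H6 forms, O6-H6 breaks, and C4-C1 breaks. C4-O6 rises to a double bond, C5-C1 rises to a double bond, and C5-O8 drops to a single bond. The atoms O6, H6, O8, C5, C1 and C4 can close a ring of six.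

The forecaster pictured H6 passing from O6 to O8 within that ring while C4-C1 stretched. It reasoned that the lone pair on O6 would push the carbon-carbon bond open from one side, and that the acid carbonyl would pull on it from the other. The forecaster argued that the saddle point would have to carry two burdens, namely a carbon-carbon bond cleaved to a large degree and a proton held between two oxygens. It thought that the cyclic array would bring no special stabilisation, and that the new carbonyl at O6 would develop slowly. The methyl groups on C4 and C1 were expected to give the developing partial charges only slight help. From these points the forecaster inferred its value for the barrier. For the geometry, C4-C1 was expected to be stretched beyond a single bond but still in contact. The proton was expected to lie roughly midway between the two oxygens, somewhat nearer O6. The forecaster reasoned that bond cleavage and proton transfer would both stand near their midpoints, so that the transition state should be central.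

The optimised path begins from a C4-C1 distance of 1.55 Å at the reactant end of the path and an O6-H6 distance of 0.98 Å. At the saddle point, where the reacting atoms form a ring of six atoms, the carbon-carbon separation is the opening question, and the structure shows a C4-C1 distance of 2.20 Å at the transition state. The forecast of 2.15 Å for C4-C1 came out 0.05 Å too short, which counts as a hit. The position of the proton comes next: the calculation finds an O8-H6 distance of 1.17 Å, and O6-H6 at the transition state, 1.25 Å, is longer than O8-H6, 1.17 Å. The guess that the proton would lie somewhat nearer O6 did not hold. As to the new oxygen-hydrogen contact, the blind forecast of 1.25 Å for O8-H6 at the transition state came out 0.08 Å too long, which counts as a hit. The saddle point has a single imaginary frequency of 1094i cm-1. Within that mode, O6-H6 makes up 53% of the stretching of the three forming and breaking bonds in the imaginary mode, O8-H6 makes up 45% of the stretching of the three forming and breaking bonds in the imaginary mode, and C4-C1 makes up 2% of the stretching of the three forming and breaking bonds in the imaginary mode.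

Lengths alone leave open how much bonding remains, and for that a convention is needed: the charges are IAO charges and the bond orders are of Wiberg's kind, in the IAO basis, at B3LYP-D3(BJ)/def2-SVP. The ring then shows a bond order of 0.46 for O8-H6 at the transition state, a bond order of 0.40 for O6-H6 and a bond order of 0.35 for C4-C1. The three bonds that only change their order appear with a bond order of 1.35 for C4-O6, a bond order of 1.34 for C5-C1 and a bond order of 1.29 for C5-O8. Expressed as progress, O8-H6 stands at 58% of its change in bond order, O6-H6 stands at 57% of its change in bond order, and C4-C1 stands at 63% of its change in bond order. For the two bonds to H6, O8-H6 and O6-H6 are about equally far along at the transition state, and along the path O8-H6 and O6-H6 change together. Over the whole set, the three forming and breaking bonds have made 59% of their change in bond order on average at the transition state, with a synchronicity of 0.97 at the transition state, and the path has a single stage. The blind forecast that the transition state would be central holds: this is a central transition state.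

The charges show where electron density moves on the way to the saddle point. C1 goes from a charge of -0.16 e on C1 at the reactant end of the path to a charge of -0.27 e on C1 at the transition state. C4 goes from a charge of 0.42 e on C4 at the reactant end of the path to a charge of 0.49 e on C4 at the transition state. H6 itself has a charge of 0.34 e on H6 at the reactant end of the path and a charge of 0.33 e on H6 at the transition state.

What remains is the energy, with this convention: unless something else is named, an energy here is an electronic energy at ωB97M-V/def2-TZVP on geometries from B3LYP-D3(BJ)/def2-SVP in the gas phase, and a barrier is counted from the minimum at the reactant end of the path. The two ends of the path are separated by a reaction energy of 18.3 kcal/mol in electronic energy between the minima at the two ends of the path at ωB97M-V/def2-TZVP//B3LYP-D3(BJ)/def2-SVP in the gas phase. The climb to the six-membered saddle point is a barrier in electronic energy above the minimum at the reactant end of the path at ωB97M-V/def2-TZVP//B3LYP-D3(BJ)/def2-SVP in the gas phase that comes to 40.4 kcal/mol. On that height, the blind forecast of 38.0 kcal/mol for the barrier in electronic energy above the minimum at the reactant end of the path at ωB97M-V/def2-TZVP//B3LYP-D3(BJ)/def2-SVP in the gas phase came out 2.4 kcal/mol too low.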